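`CN(C)[C:2](=[S:3])[O:4][CH2:9]/[CH:7]=[CH:6]/C(=O)C(F)(F)F`

Six atoms make up the ring in which the bonds change, S3, C2, O4, C9, C7 and C6, in `CN(C)[C:2](=[S:3])[O:4][CH2:9]/[CH:7]=[CH:6]/C(=O)C(F)(F)F>>CN(C)[C:2]([S:3][C@H:6](C(=O)C(F)(F)F)[CH:7]=[CH2:9])=[O:4]`.

As drawn, from left to right, this step is a [3,3] rearrangement of an O-allylic thiono compound to the S-allylic thiolo compound, drawn as one step.

What can be read off the drawing? S3-C6 forms and O4-C9 breaks. S3-C2 drops to a single bond, while C2-O4 rises to a double bond. C9-C7 rises to a double bond, and C7-C6 drops to a single bond. C2 carries the dimethylamino group; C6 carries a carbonyl group that bears the trifluoromethyl group. The drawing leaves the rest open. Is there an intermediate on the way? How stretched are the two bonds at the saddle point, and which of them moves ahead? What does the passage cost?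

The intermediate has to be settled before anything else: the path runs in one stage. At the saddle point the ring is a chair. Next, the distances: the optimised structure has S3-C6 at 2.60 Å and O4-C9 at 1.94 Å at the transition state. For comparison, the ends of the path have S3-C6 at 1.87 Å at the product end of the path and O4-C9 at 1.42 Å at the reactant end of the path.

Lengths are one measure, and a second is needed: by bond order is meant the Wiberg bond order in the IAO basis, by charge the IAO charge, at B3LYP-D3(BJ)/def2-SVP. How far has each bond come? S3-C6 has made 29% of its change in bond order at the transition state, and O4-C9 has made 57% of its change in bond order. Which of them moves ahead along the path? Along the path O4-C9 changes before S3-C6. Does O4 take up charge as its bond to C9 stretches? The calculation has -0.32 e on O4 at the reactant end of the path and -0.43 e on O4 at the transition state.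

Where between reactant and product does the saddle point lie? This is a central transition state: the two forming and breaking bonds have made 43% of their change in bond order on average at the transition state.

Now the cost: energies are given in free energy (harmonic, 1 M) at ωB97M-V/def2-TZVP//B3LYP-D3(BJ)/def2-SVP in the gas phase and a barrier is counted from the reactant at its lowest located minimum, unless something else is named. The step has a barrier of 35.8 kcal/mol above the reactant at its lowest located minimum, in free energy (harmonic, 1 M) at ωB97M-V/def2-TZVP//B3LYP-D3(BJ)/def2-SVP in the gas phase. And where does it end? The path closes with a reaction energy that comes to -8.7 kcal/mol between the reactant and the product, each at its lowest located minimum, in free energy (harmonic, 1 M) at ωB97M-V/def2-TZVP//B3LYP-D3(BJ)/def2-SVP in the gas phase.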